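`Cl[c:3]1o[cH:4][cH:6][cH:7]1.C/[CH:5]=[CH:2]/C#N`

Look at the bonds that have to be made: C3-C2 forms and C4-C5 forms, and nothing in the drawing breaks outright. Where do these atoms sit? C3 and C4 are the two ring carbons next to the oxygen in `Cl[c:3]1o[cH:4][cH:6][cH:7]1`; C3 carries the chlorine. C2 and C5 are the two alkene carbons of `C/[CH:5]=[CH:2]/C#N`; C2 bears the cyano group and C5 the methyl group. What happens to the double bonds as drawn? C3-C7 drops to a single bond, C6-C4 drops to a single bond, C2-C5 drops to a single bond, and C7-C6 rises to a double bond. You end with the oxygen-bridged bicycle `C[C@@H]1[C@@H]2C=C[C@@](Cl)(O2)[C@H]1C#N`.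

What does the saddle point look like? In the calculation the reacting atoms form a ring of six atoms there, and the approach is exo. The saddle point and the minima on both sides were optimised at B3LYP-D3(BJ)/def2-SVP; every other level named below is a single point on those structures.

Now you need an energy, and with it a convention: what follows is electronic energy at B3LYP-D3(BJ)/def2-SVP in the gas phase wherever nothing else is named, with each barrier counted from the separated molecules.

How high is the barrier, and how does its value depend on the level you quote it at? Take the shifts one level after another. For the small basis set with the new method, going from B3LYP-D3(BJ)/def2-SVP to M06-2X/6-31G(d)//B3LYP-D3(BJ)/def2-SVP, in electronic energy in the gas phase, moves the barrier, counted from the separated molecules, by 0.9 kcal/mol, which counts as about the same. With the same method and the other basis set, going from B3LYP-D3(BJ)/def2-SVP to M06-2X/6-311+G(d,p)//B3LYP-D3(BJ)/def2-SVP, in electronic energy in the gas phase, raises the barrier, counted from the separated molecules, by 1.5 kcal/mol. And for the remaining level, going from B3LYP-D3(BJ)/def2-SVP to ωB97X-D/def2-SVP//B3LYP-D3(BJ)/def2-SVP, in electronic energy in the gas phase, raises the barrier, counted from the separated molecules, by 2.8 kcal/mol.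

What are the barriers themselves? At the geometry's own level the computed value is an 18.2 kcal/mol barrier in electronic energy above the separated molecules at B3LYP-D3(BJ)/def2-SVP in the gas phase. Next in our order you find a 19.1 kcal/mol barrier in electronic energy above the separated molecules at M06-2X/6-31G(d)//B3LYP-D3(BJ)/def2-SVP in the gas phase. Then the calculation gives a 19.7 kcal/mol barrier in electronic energy above the separated molecules at M06-2X/6-311+G(d,p)//B3LYP-D3(BJ)/def2-SVP in the gas phase. The list closes with a 21.0 kcal/mol barrier in electronic energy above the separated molecules at ωB97X-D/def2-SVP//B3LYP-D3(BJ)/def2-SVP in the gas phase.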